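Which bonds change in the step `F[C@@H:6]1[CH:4]=[CH:5][O:3]1>>F/[CH:6]=[CH:4]/[CH:5]=[O:3]`, and how high is its barrier?

As drawn, fluorine and one hydrogen sit on C6, the reacting carbon bonded to O3. Beside it stands C4, which bears one hydrogen, and C5, the carbon on the other side of O3, bears one hydrogen as well. As drawn, from left to right, this step is a four-electron ring opening of a 2H-oxete.

The reactant `F[C@@H:6]1[CH:4]=[CH:5][O:3]1` is a ring of four atoms, one oxygen and three carbons. Its ring runs from O3 to C6, on to C4 and C5, and back to O3, with a double bond between C4 and C5 and single bonds along the other three sides. C6 carries four different partners: fluorine, hydrogen, O3 and C4. It is a stereocentre as drawn. The two ring bonds at O3 differ in what they reach: O3-C6 ends at the carbon with fluorine, and O3-C5 ends at a carbon of the double bond.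

Four bonds change, and none of them is new between atoms that were apart. O3-C6 breaks. O3-C5 rises to a double bond, C4-C6 rises to a double bond, and C5-C4 drops to a single bond. No atom enters or leaves, so reactant and product are isomers.

The product `[O:3]=[CH:5]/[CH:4]=[CH:6]/F` has no ring: C5 is now an aldehyde carbon with O3 as its carbonyl oxygen, and C6 bears fluorine and hydrogen at the end of a new carbon-carbon double bond, drawn with fluorine and the aldehyde group trans across it.

Geometries from B3LYP-D3(BJ)/def2-SVP; on them electronic energies in the gas phase, barriers from the reactant at its lowest located minimum. The barrier of this step: 18.5 kcal/mol at B3LYP-D3(BJ)/def2-SVP; 17.2 kcal/mol at B3LYP-D3(BJ)/def2-TZVP; the move, -1.3 kcal/mol. Of its class 206 steps are computed alike: for them that move has a median of -1.8 kcal/mol, and eight of ten lie between -2.4 kcal/mol and -1.3 kcal/mol: this step lies at the upper edge of that span. Add the class's median to a barrier at B3LYP-D3(BJ)/def2-SVP: in eight of ten or more of these steps the sum lay within 0.6 kcal/mol of the barrier at B3LYP-D3(BJ)/def2-TZVP; on a next step of the class allow for as much. For this step too the sum came within the allowance: 16.7 kcal/mol, 0.5 kcal/mol from its barrier at B3LYP-D3(BJ)/def2-TZVP; with nothing added the two barriers lie 1.3 kcal/mol apart; this step is itself among the 206 steps counted.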